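The bonds to be made in `FC(F)[c:6]1nc[cH:9][n:4][n:7]1.O=[N+]([O-])c1cccc([C:1]#[CH:5])c1>>O=[N+]([O-])c1cccc(-[c:1]2[cH:9]cn[c:6](C(F)F)[cH:5]2)c1.[N:4]#[N:7]` are C6-C5 and C9-C1, and the bonds to be broken are C6-N7 and N4-C9. The six-membered ring of `FC(F)[c:6]1nc[cH:9][n:4][n:7]1` has three nitrogen atoms, with N4 and N7 side by side, and C6 carries the difluoromethyl group. In `[CH:5]#[C:1]c1cccc([N+](=O)[O-])c1`, C1 carries the nitrophenyl group and C5 is the terminal alkyne carbon. Both alkyne carbons end up in the new six-membered ring of `O=[N+]([O-])c1cccc(-[c:1]2[cH:9]cn[c:6](C(F)F)[cH:5]2)c1`, between C6 and C9, and that ring keeps one nitrogen atom. N4 and N7 leave as `N#N`. As drawn, from left to right, this step is a Diels-Alder reaction of a triazine or pyridazine with an alkyne in which dinitrogen leaves in the same kinetic step. From the saddle point the path followed at this level leads down to the aromatic ring and dinitrogen and passes the bicyclic adduct's geometry without stopping at a minimum.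

The saddle point of this step and the minima on both sides were optimised at B3LYP-D3(BJ)/def2-SVP in the gas phase. Every other level named here is a single point on those structures. How high is the barrier at the level of the optimisation? What do the other levels give for this one saddle point, and what reaction energy goes with each of them? What follows is electronic energy at B3LYP-D3(BJ)/def2-SVP in the gas phase, with each barrier counted from the separated molecules, wherever nothing else is named.

The reference for the step is a barrier of 17.2 kcal/mol at B3LYP-D3(BJ)/def2-SVP in the gas phase, in electronic energy, above the separated molecules. The first single point, with the dispersion term left out, comes to a barrier of 26.8 kcal/mol at B3LYP/def2-SVP//B3LYP-D3(BJ)/def2-SVP in the gas phase, in electronic energy, above the separated molecules. Another basis set, with the dispersion term in place, gives a barrier of 21.5 kcal/mol at B3LYP-D3(BJ)/def2-TZVP//B3LYP-D3(BJ)/def2-SVP in the gas phase, in electronic energy, above the separated molecules. Another functional then enters with two basis sets. The first of these gives a barrier of 20.1 kcal/mol at M06-2X/6-311+G(d,p)//B3LYP-D3(BJ)/def2-SVP in the gas phase, in electronic energy, above the separated molecules. The second gives a barrier of 22.2 kcal/mol at M06-2X/def2-TZVP//B3LYP-D3(BJ)/def2-SVP in the gas phase, in electronic energy, above the separated molecules. The closing level has a barrier of 24.8 kcal/mol at ωB97X-D/def2-TZVP//B3LYP-D3(BJ)/def2-SVP in the gas phase, in electronic energy, above the separated molecules.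

Now the reaction energies, in the same order of levels. The reference here is a -101.9 kcal/mol reaction energy at B3LYP-D3(BJ)/def2-SVP in the gas phase, in electronic energy, between the separate, relaxed molecules of the two sides. The single point with the dispersion term left out gives a -97.9 kcal/mol reaction energy at B3LYP/def2-SVP//B3LYP-D3(BJ)/def2-SVP in the gas phase, in electronic energy, between the separate, relaxed molecules of the two sides. The second basis set with the dispersion term in place gives a -101.1 kcal/mol reaction energy at B3LYP-D3(BJ)/def2-TZVP//B3LYP-D3(BJ)/def2-SVP in the gas phase, in electronic energy, between the separate, relaxed molecules of the two sides. The two basis sets of the other functional have a -103.6 kcal/mol reaction energy at M06-2X/6-311+G(d,p)//B3LYP-D3(BJ)/def2-SVP in the gas phase, in electronic energy, between the separate, relaxed molecules of the two sides and a -102.8 kcal/mol reaction energy at M06-2X/def2-TZVP//B3LYP-D3(BJ)/def2-SVP in the gas phase, in electronic energy, between the separate, relaxed molecules of the two sides. The closing level has a -103.2 kcal/mol reaction energy at ωB97X-D/def2-TZVP//B3LYP-D3(BJ)/def2-SVP in the gas phase, in electronic energy, between the separate, relaxed molecules of the two sides.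

How far does each barrier lie from the reference? For the dispersion term, at B3LYP-D3(BJ)/def2-SVP, in electronic energy, the D3(BJ) dispersion term lowers the barrier, counted from the separated molecules, by 9.6 kcal/mol. For the second basis set with that term in place, in electronic energy in the gas phase, the change from B3LYP-D3(BJ)/def2-SVP to B3LYP-D3(BJ)/def2-TZVP//B3LYP-D3(BJ)/def2-SVP raises the barrier, counted from the separated molecules, by 4.3 kcal/mol. With the other functional and its first basis set, in electronic energy in the gas phase, the change from B3LYP-D3(BJ)/def2-SVP to M06-2X/6-311+G(d,p)//B3LYP-D3(BJ)/def2-SVP raises the barrier, counted from the separated molecules, by 2.9 kcal/mol. With its second basis set, in electronic energy in the gas phase, the change from B3LYP-D3(BJ)/def2-SVP to M06-2X/def2-TZVP//B3LYP-D3(BJ)/def2-SVP raises the barrier, counted from the separated molecules, by 5.0 kcal/mol. For the closing level, in electronic energy in the gas phase, the change from B3LYP-D3(BJ)/def2-SVP to ωB97X-D/def2-TZVP//B3LYP-D3(BJ)/def2-SVP raises the barrier, counted from the separated molecules, by 7.6 kcal/mol.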